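`CC(C)(C)[C:6]([O:3][CH2:7][CH:9]=[CH2:4])=[S:1]`

A tert-butyl group sits on C6 in the reactant `CC(C)(C)[C:6]([O:3][CH2:7][CH:9]=[CH2:4])=[S:1]`, and C6 carries two further neighbours: S1, joined by a double bond, and O3, joined by a single bond. The tert-butyl group is attached through its quaternary carbon, which bears three methyl groups. O3 carries an allyl chain: C7 is the methylene carbon bonded to O3, C9 is the methine carbon in the middle, and C4 is the methylene end of the carbon-carbon double bond. S1 bears no group besides C6, and the chain holds no substituent other than hydrogen on C7, C9 or C4. The product `CC(C)(C)[C:6](=[O:3])[S:1][CH2:4][CH:9]=[CH2:7]` contains the same atoms, connected differently: C6 still bears the tert-butyl group, O3 is now the doubly bonded atom on C6, and S1 carries the allyl chain through C4, with C7 as its methylene end. The step drawn here, read from left to right, is a concerted [3,3] rearrangement of an O-allylic thiono compound to the S-allylic thiolo compound. Two single bonds are exchanged in this step. S1-C4 forms between the sulfur and the methylene end of the chain, and O3-C7 breaks, which detaches the chain from oxygen. Along the sequence of atoms S1, C6, O3, C7, C9, C4, the new bond joins the two outer atoms and the broken bond lies at the centre. The bonds between them change their drawn order. C6-O3 rises to a double bond and S1-C6 drops to a single bond, so the carbon-sulfur double bond of the reactant gives way to a carbon-oxygen double bond on the same C6. In the allyl fragment, C7-C9 rises to a double bond and C9-C4 drops to a single bond, so the carbon-carbon double bond moves from the C4 side of C9 to the C7 side. The tert-butyl group stays on C6, and none of its bonds changes as drawn. At the saddle point the reacting atoms S1, C6, O3, C7, C9 and C4 form a ring of six atoms in a boat shape, lying roughly as in the boat form of cyclohexane and not as in its chair form. At B3LYP-D3(BJ)/def2-SVP in the gas phase: electronic energies, counted from the minimum at the reactant end of the path; a bond's progress is the share made of its change in Wiberg bond order between the path's two ends. The barrier comes to 27.2 kcal/mol, the reaction energy to -12.7 kcal/mol. The saddle point in numbers: S1-C4 2.55 Å (bond order 0.32) and O3-C7 1.88 Å (bond order 0.44). There the two forming and breaking bonds have come 42% of their way on the mean; in its class, 205 steps computed alike, the median is 42% and eight of ten lie between 40% and 44%: this step lies inside that span. Cut in two at their median reaction energy, -11.7 kcal/mol, these steps part so: the more downhill half has its saddle points at a median of 41%, the other half at 43%: 2 points apart, the more downhill half the less far along, but step by step the tie is weak (a correlation of +0.47 between reaction energy and progress; under +0.50): in this class the two halves do not part clearly; this step is of the more downhill half. Three classes computed alike, in the order of their median reaction energies, each with that median and with the median of how far the bonds have come at its saddle points: 80 steps of the kind an oxidation of a sulfide or thiophene at sulfur by a peracid: -41.9 kcal/mol, 26%; this step's own class, 205 steps: -11.7 kcal/mol, 42%; 72 steps of the kind a [3,3]-sigmatropic shift of an allylic azide (Winstein rearrangement): +3.5 kcal/mol, 52%. Over the steps of this step's class the bond in S1-C4's place is the further along at the saddle point in 0 of every 100, the one in O3-C7's place in 77; in 23 the two are level or no call can be made; in this step O3-C7 is the further along. Eight of ten or more of the steps of this step's class keep within 2 points of its median; allow for as much on a next step of the class. At the more reliable ωB97M-V/def2-TZVP the median reaction energy for the oxidation of a sulfide or thiophene at sulfur by a peracid would be about -52 kcal/mol in place of -41.9 kcal/mol.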